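The forecaster thought of an unactivated alkyne on first seeing the structures. I write the step down: `C[C:5](C)=[S+:2][O-:9].COC(C[C:7]#[CH:6])OC>>COC(C[C:7]1=[CH:6][C:5](C)(C)[S:2][O:9]1)OC`. As drawn, from left to right, this step is a 1,3-dipolar cycloaddition of a sulfine (a thiocarbonyl oxide) to an alkyne. Partner A is `C[C:5](C)=[S+:2][O-:9]`, which bears S2, C5 and O9, and partner B is `[CH:6]#[C:7]CC(OC)OC`, which bears C6 and C7.

I read the drawing first. C5 carries two methyl groups and is double-bonded to S2, and S2 carries O9. C6 is the terminal carbon of the triple bond. C7 is the inner carbon, and it bears a methylene group that leads on to a carbon with two methoxy groups. Two bonds form: C5-C6 and O9-C7. C5-S2 drops to a single bond. C6-C7 drops to a double bond. The ring in the product holds five atoms: C5, C6, C7, O9 and S2.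

Now I follow the forecaster's reasoning, one step at a time. It reasoned that the chain on C7 would be only weakly withdrawing. It judged that the alkyne would therefore gain little activation. It thought of the sulfine as a weak dipole. It argued that an alkyne should react less readily than an alkene, since its in-plane pi bond would have to distort. The forecaster concluded that nothing would lower the barrier.

Next come the two new bonds. The forecaster argued that the carbon end of the sulfine would be the more nucleophilic end. It reasoned that the two methyl groups would push more electron density there. The forecaster inferred that C5-C6 would be more advanced than O9-C7 at the transition state. It pictured both distances still beyond their final values, with the alkyne already bent. It concluded that the transition state would be central.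

Now I turn to the calculation. I check the saddle point and find a single imaginary frequency of 440i cm-1. Where do the atoms stand? The optimised structure has C5-C6 measuring 2.12 Å at the transition state. The forecast of 2.20 Å for C5-C6 is 0.08 Å longer than the calculated value and counts as a hit. I go to the second new bond and read O9-C7 measuring 2.28 Å. The forecast of 2.35 Å for O9-C7 is 0.07 Å longer than the calculated value and counts as a hit. The finished ring has C5-C6 measuring 1.51 Å at the product end of the path and O9-C7 measuring 1.36 Å.

How far have the bonds come? The charges are IAO charges and the bond orders are of Wiberg's kind, in the IAO basis, at B3LYP-D3(BJ)/def2-SVP. The new bonds stand at C5-C6 with a bond order of 0.39 at the transition state and O9-C7 with a bond order of 0.25. The bonds already present stand at C6-C7 with a bond order of 2.46, C5-S2 with a bond order of 1.26 and S2-O9 with a bond order of 1.14. C5-C6 has covered 39% of the way to its product bond order, and O9-C7 has covered 24% of the way to its product bond order. The two forming bonds have made 31% of their change in bond order on average. The blind forecast that the transition state would be central does not hold: this is an early transition state. Along the path O9-C7 lags behind C5-C6. Of the stretching of the two forming bonds in the imaginary mode, C5-C6 makes up 63%.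

How much charge crosses between the partners? Partner A has taken up 0.06 e of charge at the transition state, and partner B has given up 0.06 e of charge at the transition state.

I move on to the energies. Unless something else is named, an energy here is an electronic energy with zero-point energy at ωB97M-V/def2-TZVP on geometries from B3LYP-D3(BJ)/def2-SVP in the gas phase, and a barrier is counted from the complex of the two partners. I start with the cost of shape, and the first entry is 16.9 kcal/mol of electronic energy to distort partner A into its transition-state shape at B3LYP-D3(BJ)/def2-SVP in the gas phase. The second entry is 10.2 kcal/mol of electronic energy to distort partner B into its transition-state shape at B3LYP-D3(BJ)/def2-SVP in the gas phase. Against these I set an electronic interaction energy of -16.1 kcal/mol between the two distorted partners at the transition state at B3LYP-D3(BJ)/def2-SVP in the gas phase. The whole step comes with a reaction energy in electronic energy with zero-point energy between the minima at the two ends of the path at ωB97M-V/def2-TZVP//B3LYP-D3(BJ)/def2-SVP in the gas phase that comes to -39.9 kcal/mol. I note a 10.9 kcal/mol barrier in electronic energy above the separated molecules at B3LYP-D3(BJ)/def2-SVP in the gas phase. The barrier I want is a 28.2 kcal/mol barrier in electronic energy with zero-point energy above the complex of the two partners at ωB97M-V/def2-TZVP//B3LYP-D3(BJ)/def2-SVP in the gas phase. The blind forecast of 22.0 kcal/mol for the barrier in electronic energy with zero-point energy above the complex of the two partners at ωB97M-V/def2-TZVP//B3LYP-D3(BJ)/def2-SVP in the gas phase lies 6.2 kcal/mol under the calculated value.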